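What has to change in `C=[C:9](N)[CH2:4][C:6](N)=[O:1]` to reach `C=[C:9](N)[O:1][C:6](N)=[CH2:4]`? One bond, C9-O1, forms, and one bond, C4-C9, breaks. Alongside these, C4-C6 rises to a double bond, and C6-O1 drops to a single bond. The whole step is `C=[C:9](N)[CH2:4][C:6](N)=[O:1]>>C=[C:9](N)[O:1][C:6](N)=[CH2:4]`. The carbon C9, which carries an amino group and a terminal methylene group, leaves the methylene carbon C4 and ends up on the oxygen O1 of the amide group. C6 stays bonded to both C4 and O1 throughout.

What does the saddle point look like? The reacting atoms O1, C6, C4 and C9 form a ring of four atoms there.

Before any energy is quoted, a sceptic asks what the number refers to. Which level, which medium, which kind of energy, and counted from where? Here the level is B3LYP-D3(BJ)/def2-SVP in the gas phase and the energies are given in electronic energy, unless something else is named; a barrier is counted from the minimum at the reactant end of the path. The saddle point and the minima on both sides were optimised at that level, and the other levels are single points on those structures.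

How high is the barrier at the geometry's own level? For this migration the calculation finds a barrier of 89.6 kcal/mol in electronic energy above the minimum at the reactant end of the path at B3LYP-D3(BJ)/def2-SVP in the gas phase. And where does the product end lie? The same level yields a 34.7 kcal/mol reaction energy in electronic energy between the minima at the two ends of the path at B3LYP-D3(BJ)/def2-SVP in the gas phase.

How far does the number depend on the level named beside it? Take the next level in turn. The single points yield a barrier of 92.8 kcal/mol in electronic energy above the minimum at the reactant end of the path at M06-2X/def2-TZVP//B3LYP-D3(BJ)/def2-SVP in the gas phase. As for the shift, set against B3LYP-D3(BJ)/def2-SVP, M06-2X/def2-TZVP//B3LYP-D3(BJ)/def2-SVP raises the barrier, counted from the minimum at the reactant end of the path, by 3.2 kcal/mol, both in electronic energy in the gas phase. For the two ends of the path this level has a 31.5 kcal/mol reaction energy in electronic energy between the minima at the two ends of the path at M06-2X/def2-TZVP//B3LYP-D3(BJ)/def2-SVP in the gas phase.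

What does the third level say of the same structures? It returns a barrier of 91.6 kcal/mol in electronic energy above the minimum at the reactant end of the path at ωB97M-V/def2-TZVP//B3LYP-D3(BJ)/def2-SVP in the gas phase. The product end comes with a 33.8 kcal/mol reaction energy in electronic energy between the minima at the two ends of the path at ωB97M-V/def2-TZVP//B3LYP-D3(BJ)/def2-SVP in the gas phase. For the barrier, set against B3LYP-D3(BJ)/def2-SVP, ωB97M-V/def2-TZVP//B3LYP-D3(BJ)/def2-SVP raises the barrier, counted from the minimum at the reactant end of the path, by 2.0 kcal/mol, both in electronic energy in the gas phase.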